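The structures as drawn, `O=C1CC[N+:8](=[CH2:9])[N-:6]1.C1CC1[CH:2]=[CH2:1]>>O=C1CC[N:8]2[CH2:9][CH2:1][C@H:2](C3CC3)[N:6]12`, place a carbonyl carbon next to N6 and a cyclopropyl group on C2. N8 bears the formal positive charge and the methylene end C9, while N6 bears the formal negative charge. The ring of `[CH2:9]=[N+:8]1CCC(=O)[N-:6]1` has five atoms. C1 is the unsubstituted end of the double bond in `[CH2:1]=[CH:2]C1CC1`. C9-C1 and N6-C2 are the two new bonds. C9-N8 drops to a single bond, and C1-C2 drops to a single bond.

The step drawn here, read from left to right, is a 1,3-dipolar cycloaddition of an azomethine imine to an alkene.

The forecaster reasoned that the cyclic dipole would need little distortion. It thought the alkene would be electron-rich enough to meet the electrophilic carbon end. The forecaster inferred a value for the electronic barrier from these two points. The forecaster argued that the step would turn two pi bonds into two sigma bonds and neutralise the charge separation of the dipole, and it expected a strongly exothermic step.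

Turning to the calculation, here the level is ωB97M-V/def2-TZVP//B3LYP-D3(BJ)/def2-SVP in the gas phase, energies are told in electronic energy and a barrier is measured from the separated molecules, save where something else is named. The exo transition state has a barrier that comes to 8.1 kcal/mol above the separated molecules, in electronic energy at ωB97M-V/def2-TZVP//B3LYP-D3(BJ)/def2-SVP in the gas phase. The blind forecast of 12.0 kcal/mol for the barrier in electronic energy above the separated molecules at ωB97M-V/def2-TZVP//B3LYP-D3(BJ)/def2-SVP in the gas phase came out 3.9 kcal/mol too high.

The same saddle point can be quoted in other kinds of energy. Zero-point energy is the first correction, and it leads to a barrier that comes to 9.8 kcal/mol above the separated molecules, in electronic energy with zero-point energy at ωB97M-V/def2-TZVP//B3LYP-D3(BJ)/def2-SVP in the gas phase. The next kind of energy yields a barrier that comes to 9.0 kcal/mol above the separated molecules, in enthalpy at ωB97M-V/def2-TZVP//B3LYP-D3(BJ)/def2-SVP in the gas phase. Free energy is the kind that follows, and here the calculation arrives at a barrier that comes to 23.2 kcal/mol above the separated molecules, in free energy (harmonic, 1 atm) at ωB97M-V/def2-TZVP//B3LYP-D3(BJ)/def2-SVP in the gas phase.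

The treatment of low modes after Grimme places each vibration's entropy between that of a harmonic oscillator and that of a free rotor, closer to the rotor the softer the vibration, and it leaves zero-point energy and enthalpy harmonic. With that treatment the step shows a barrier that comes to 23.3 kcal/mol above the separated molecules, in free energy (low modes after Grimme, 1 atm) at ωB97M-V/def2-TZVP//B3LYP-D3(BJ)/def2-SVP in the gas phase. The standard state is the remaining choice, and it leads to a barrier that comes to 21.5 kcal/mol above the separated molecules, in free energy (low modes after Grimme, 1 M) at ωB97M-V/def2-TZVP//B3LYP-D3(BJ)/def2-SVP in the gas phase. The harmonic treatment at that standard state has a barrier that comes to 21.3 kcal/mol above the separated molecules, in free energy (harmonic, 1 M) at ωB97M-V/def2-TZVP//B3LYP-D3(BJ)/def2-SVP in the gas phase.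

Where the step leads is the last question. The path shows a -38.1 kcal/mol reaction energy between the minima at the two ends of the path, in electronic energy at ωB97M-V/def2-TZVP//B3LYP-D3(BJ)/def2-SVP in the gas phase. The same minima give a -33.8 kcal/mol reaction energy between the minima at the two ends of the path, in electronic energy at B3LYP-D3(BJ)/def2-SVP in the gas phase. The two sides give a -46.3 kcal/mol reaction energy between the separate, relaxed molecules of the two sides, in electronic energy at ωB97M-V/def2-TZVP//B3LYP-D3(BJ)/def2-SVP in the gas phase. The blind forecast of -38.0 kcal/mol for the reaction energy in electronic energy between the separate, relaxed molecules of the two sides at ωB97M-V/def2-TZVP//B3LYP-D3(BJ)/def2-SVP in the gas phase came out 8.3 kcal/mol too high.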